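Student: I have a nitrile oxide with a chlorine on it and an imine with a cyano group at the end of its chain; how do the two join, and what does the path look like?

Tutor: Good question, and the place to begin is the reactant end of the path, with the two structures as drawn. One partner is `Cl[C:4]#[N+:8][O-:6]`. Read it from left to right: the chlorine sits on C4, C4 is triple-bonded to N8, and N8 is bonded to O6. N8 bears a formal positive charge and O6 a formal negative charge. The other partner is `C/[N:5]=[CH:3]/CCC#N`. Here a methyl group sits on N5, N5 is double-bonded to C3, and C3 bears one hydrogen and a chain of two methylene groups that ends in the cyano group. The whole step, with the same labels on both sides, reads `Cl[C:4]#[N+:8][O-:6].C/[N:5]=[CH:3]/CCC#N>>C[N:5]1[C:4](Cl)=[N:8][O:6][C@@H:3]1CCC#N`.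

As drawn, from left to right, this step is a 1,3-dipolar cycloaddition of a nitrile oxide to an imine.

Now compare the two sides atom by atom. Two bonds form: C4-N5 joins the carbon of one partner to the nitrogen of the other, and O6-C3 joins the oxygen of the one to the carbon of the other. No bond breaks. As drawn, N5-C3 drops to a single bond, C4-N8 goes from triple to double, and O6-N8 is single on both sides. The formal charges on N8 and O6 are gone on the right. The chlorine stays on C4, the methyl group stays on N5, and the cyano chain stays on C3. Count round the new ring of the product: C3, O6, N8, C4, N5 and back to C3, five atoms.

The numbers need a convention. Unless something else is named, barriers are counted from the complex of the two partners and given in electronic energy, in the gas phase, at B3LYP-D3(BJ)/def2-SVP. By bond order is meant the Wiberg bond order in the IAO basis, by charge the IAO charge.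

Now follow the path from the reactant end, with the two new bonds in view. Where does the transition state lie? The transition state is reached at 18% of the stretch of the path in which the bonds change. The bonds to look at there are C4-N5 and O6-C3. Once 18% of the stretch of the path in which the bonds change lies behind, the electronic energy at B3LYP-D3(BJ)/def2-SVP in the gas phase has come to 9.2 kcal/mol above the complex of the two partners; C4-N5 measures 2.06 Å (bond order 0.29), O6-C3 measures 2.67 Å (0.11).

The climb to this saddle point comes out as a 9.2 kcal/mol barrier above the complex of the two partners, in electronic energy at B3LYP-D3(BJ)/def2-SVP in the gas phase. Right beside it stands a 12.1 kcal/mol barrier above the complex of the two partners, in electronic energy at ωB97M-V/def2-TZVP//B3LYP-D3(BJ)/def2-SVP in the gas phase.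

How far have the two forming bonds come at that saddle point? At the transition state the two forming bonds stand, on average, at 19% of their change in bond order; under 40% counts as early and over 60% as late, so it is early; the per cent of the stretch measures something else, the place on the way.

And do C4-N5 and O6-C3 change together or one after the other? Along the path O6-C3 lags behind C4-N5. C4-N5 reaches half of its change at 30% of the stretch of the path in which the bonds change, and O6-C3 reaches half of its change at 69% of that stretch. The path runs in two stages through a single transition state, with no minimum between them.

Now read C4-N5 and O6-C3 again, at the close of the stretch. Once 100% of the stretch of the path in which the bonds change lies behind, the electronic energy at B3LYP-D3(BJ)/def2-SVP in the gas phase has come to 38.2 kcal/mol below the complex of the two partners; C4-N5 measures 1.41 Å (bond order 1.05), O6-C3 measures 1.46 Å (0.90). From the point at 100% of that stretch the energy has 4.6 kcal/mol yet to fall to the minimum at the product end of the path. The calculation gives a reaction energy that comes to -42.8 kcal/mol between the minima at the two ends of the path, in electronic energy at B3LYP-D3(BJ)/def2-SVP in the gas phase.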